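A chemist planning this reaction starts by looking at the ends of each partner. In `CC(=O)[CH:7]=[N+:9]=[N-:8]` the acetyl group sits on C7, the diazo carbon, which also carries a hydrogen. C7 is bonded to N9, and N9 is bonded to the end nitrogen N8. As drawn, N9 has the formal positive charge and N8 the formal negative charge, and N8 carries no group at all. In `COC(OC)[C:3]#[CH:1]` the triple bond joins C3 and C1. C3 carries the dimethyl acetal group, with its two methoxy groups on one carbon, and C1 carries a hydrogen. The ends that react are therefore C7 and N8 on one side and C3 and C1 on the other. Each partner has two different ends, so two pairings are possible.

The substituted carbon at carbon path pairs the two carbons that bear groups, and the new bonds are C7-C3 and N8-C1: `CC(=O)[CH:7]=[N+:9]=[N-:8].COC(OC)[C:3]#[CH:1]>>COC(OC)[C:3]1=[CH:1][N:8]=[N:9][C@@H:7]1C(C)=O`. The substituted carbon at nitrogen path crosses the pairing over, and the new bonds are C7-C1 and N8-C3: `CC(=O)[CH:7]=[N+:9]=[N-:8].COC(OC)[C:3]#[CH:1]>>COC(OC)[C:3]1=[CH:1][C@H:7](C(C)=O)[N:9]=[N:8]1`. Each drawn product has a five-membered ring made of C7, N9, N8, C1 and C3. In each ring C7-N9 drops to a single bond and C3-C1 drops to a double bond. The acetyl group stays on C7 and the acetal group stays on C3, and only their distance apart in the ring differs: they stand on neighbouring ring atoms in one product, and C1 and N8 keep them apart on the other side in neither case the same way.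

The forecaster reasoned that the acetyl group would pull electron density out of the diazo partner. It reasoned that this partner would then react mainly through its empty orbital, with the largest share of that orbital on C7. The forecaster judged that the acetal would be a mild acceptor with no conjugation to the triple bond, and that the alkyne would behave much like a simple terminal one. Its filled orbital should then be larger at C1 than at C3, and the best orbital match should join C7 to C1 and N8 to C3. The forecaster argued that joining C7 to C3 would bring the acetyl and acetal groups into the same region of the forming ring, and that the rival pairing would leave the acetal beside the bare nitrogen. The forecaster expected that the substituted carbon at nitrogen path would have the lower barrier.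

Unless something else is named, barriers are counted from the separated molecules and given in electronic energy, in the gas phase, at ωB97M-V/def2-TZVP//B3LYP-D3(BJ)/def2-SVP. The blind forecast that the substituted carbon at nitrogen path would have the lower barrier does not hold: the barrier in electronic energy above the separated molecules at ωB97M-V/def2-TZVP//B3LYP-D3(BJ)/def2-SVP in the gas phase on the substituted carbon at nitrogen path, 16.0 kcal/mol, and that on the substituted carbon at carbon path, 15.4 kcal/mol, are about the same.

Now to the two saddle points. On both paths the reacting atoms form a ring of five atoms at the transition state, and the acetyl group on C7 is s-trans. The optimised structures have 2.23 Å for C7-C3 and 2.21 Å for N8-C1 at the transition state of the substituted carbon at carbon path, and 2.19 Å for C7-C1 and 2.25 Å for N8-C3 at the transition state of the substituted carbon at nitrogen path.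

Then the two barriers go side by side: the barrier in electronic energy above the separated molecules at ωB97M-V/def2-TZVP//B3LYP-D3(BJ)/def2-SVP in the gas phase of the substituted carbon at carbon path and that of the substituted carbon at nitrogen path lie 0.6 kcal/mol apart, which counts as about the same. On that footing, the substituted carbon at carbon path and the substituted carbon at nitrogen path lie too close to name a winner.

How far have the new bonds come at these saddle points? One convention comes in here: the bond orders are of Wiberg's kind, in the IAO basis, at B3LYP-D3(BJ)/def2-SVP. In the calculation, the mean share of their change in bond order that the two forming bonds have made at the transition state of the substituted carbon at nitrogen path, 29%, and that at the transition state of the substituted carbon at carbon path, 29%, are about the same. As for the position along the path, the transition state is early in both paths. And how evenly do the two new bonds grow on each path? Here the synchronicity at the transition state of the substituted carbon at carbon path, 0.95, is larger than that at the transition state of the substituted carbon at nitrogen path, 0.89.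

Turning to the two ring products, the reaction energy in electronic energy between the separate, relaxed molecules of the two sides at ωB97M-V/def2-TZVP//B3LYP-D3(BJ)/def2-SVP in the gas phase on the substituted carbon at nitrogen path, -50.9 kcal/mol, and that on the substituted carbon at carbon path, -51.8 kcal/mol, are about the same. The same two saddle points have a second pair of barriers: the barrier in electronic energy above the separated molecules at B3LYP-D3(BJ)/def2-SVP in the gas phase on the substituted carbon at carbon path, 10.3 kcal/mol, is lower than that on the substituted carbon at nitrogen path, 12.2 kcal/mol.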